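`C[CH:6]1C[C:5](O)=[N:4][C:1]1=O`

A hydroxyl group on C5, a carbonyl oxygen on C1 and a methyl group on C6 are what the drawing shows at the reacting atoms of the step `C[CH:6]1C[C:5](O)=[N:4][C:1]1=O>>C[CH:6]1C[C:5]1(O)[N:4]=[C:1]=O`. Its class: steps of two public data sets, computed anew, in which bonds between the same elements form, break and change their order in the same pattern. The reactant is a five-membered ring that runs from C1 through N4, C5 and a methylene carbon to C6 and back to C1. C1 is a carbonyl carbon, bonded in the ring to N4 and to C6. N4 carries no hydrogen and is drawn with a single bond to C1 and a double bond to C5. C5 bears the hydroxyl group and a single bond to the methylene carbon. C6 bears the methyl group and one hydrogen and stands between the methylene carbon and C1. The methylene carbon links C5 and C6, and none of its bonds changes. The carbonyl oxygen stays on C1 and the hydroxyl group stays on C5. In the step, one bond breaks, one bond forms and two bonds change their order. C6-C1 breaks, which opens the five-membered ring at the carbonyl carbon. C6-C5 forms, a new bond between the two carbons that the methylene carbon already links. C1-N4 rises to a double bond, and C5-N4 drops to a single bond. At the saddle point the reacting atoms C1, N4, C5 and C6 form a ring of four atoms. New in the product is a three-membered ring of C5, C6 and the methylene carbon, and C5 now bears the hydroxyl group and the nitrogen of an isocyanate group. Electronic energies in the gas phase, barriers from the minimum at the reactant end of the path; both levels on geometries from B3LYP-D3(BJ)/def2-SVP. Between M06-2X/def2-TZVP and ωB97M-V/def2-TZVP this step's barrier moves by +1.7 kcal/mol: from 70.3 kcal/mol to 72.0 kcal/mol. In its class, 135 steps computed alike, the same change comes to +0.7 kcal/mol in the median and to between -1.7 kcal/mol and +2.5 kcal/mol in eight of ten: this step lies inside that span. For a next step of this class computed alike: add the class's median to the barrier at M06-2X/def2-TZVP and allow for 2.4 kcal/mol: in eight of ten or more of these steps the sum lay that near the barrier at ωB97M-V/def2-TZVP. On this step itself 70.3 kcal/mol with the median added gives 71.0 kcal/mol, 1.0 kcal/mol from the 72.0 kcal/mol at ωB97M-V/def2-TZVP: within that allowance; without the median added the miss is 1.7 kcal/mol; this step is itself among the 135 steps counted.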